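`COC(=O)[C:3]1=[CH:2][C@@H:8]2[C:6](=O)[O:7][C@H:9]1[CH:10]=[C:11]2C1CC1`

Read the reactant with me, atom by atom. What sits on the carbons that matter? C9 carries the ring oxygen O7, and C8 carries the carbonyl carbon C6. O7 and C6 are bonded to each other, so a lactone bridge spans C8 and C9. Next to C9 you find C3, which bears the methyl ester group and is double-bonded to C2. Next to C8 you find C11, which bears the cyclopropyl group and is double-bonded to C10.

Now write out the whole step: `COC(=O)[C:3]1=[CH:2][C@@H:8]2[C:6](=O)[O:7][C@H:9]1[CH:10]=[C:11]2C1CC1>>COC(=O)[c:3]1[cH:2][cH:8][c:11](C2CC2)[cH:10][cH:9]1.O=[C:6]=[O:7]`. The step drawn here, read from left to right, is a retro-Diels-Alder loss of carbon dioxide from the bicyclic adduct of a 2-pyrone and an alkyne. You can see from the drawing that two bonds break, C8-C6 and C9-O7. The atoms C2, C3, C8, C9, C10 and C11 form a benzene ring in the product, and C6 leaves with O7 and its carbonyl oxygen as carbon dioxide.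

What would you predict from these structures alone? The forecaster reasoned that both bridge bonds would go in a single event, with one transition state and one stage. It expected the two bonds to make unequal progress. The forecaster argued that a benzene ring and carbon dioxide would make the step strongly downhill. It reasoned that this driving force would pull the transition state toward the reactant side, so the transition state should be early. The forecaster expected the ester group and the cyclopropyl group to lower the barrier slightly by conjugation with the nascent ring. The forecaster judged C9-O7 to be the weaker and more polar bridge bond. It expected C9-O7 to run ahead at the transition state, while the stiffer C8-C6 would lag.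

Now to the calculation: energies are given in electronic energy at B3LYP-D3(BJ)/def2-SVP in the gas phase, unless something else is named, and a barrier is counted from the minimum at the reactant end of the path. By bond order is meant the Wiberg bond order in the IAO basis, by charge the IAO charge.

Keep your eye on C8-C6 and C9-O7: at 26% of the stretch of the path in which the bonds change the electronic energy at B3LYP-D3(BJ)/def2-SVP in the gas phase is 11.7 kcal/mol above the minimum at the reactant end of the path, with C8-C6 at 1.67 Å (bond order 0.75), C9-O7 at 1.85 Å (0.56).

Where does the transition state lie? The transition state lies at 34% of the stretch of the path in which the bonds change. The blind forecast that the transition state would be early holds: the two breaking bonds have made 37% of their change in bond order at the transition state, on average: by that measure (under 40% early, over 60% late) it is early; where it lies on the way, in per cent of the stretch, is another measure.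

How high is that point? The calculation gives a barrier in electronic energy above the minimum at the reactant end of the path at ωB97M-V/def2-TZVP//B3LYP-D3(BJ)/def2-SVP in the gas phase that comes to 17.2 kcal/mol. Beside it stands a barrier in electronic energy above the minimum at the reactant end of the path at B3LYP-D3(BJ)/def2-SVP in the gas phase that comes to 12.4 kcal/mol. The blind forecast of 28.0 kcal/mol for the barrier in electronic energy above the minimum at the reactant end of the path at B3LYP-D3(BJ)/def2-SVP in the gas phase lies 15.6 kcal/mol over the calculated value.

Do C8-C6 and C9-O7 change together or one after the other? The blind forecast that C9-O7 would change before C8-C6 along the path holds: along the path C9-O7 changes before C8-C6. C9-O7 is half changed at 34% of the stretch of the path in which the bonds change, and C8-C6 is half changed at 52% of that stretch.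

And the shape of the path? The blind forecast that the path would run in one stage holds: along the path the bonds change in one stage.

Look again at C8-C6 and C9-O7: at 51% of the stretch of the path in which the bonds change the electronic energy at B3LYP-D3(BJ)/def2-SVP in the gas phase is 8.4 kcal/mol above the minimum at the reactant end of the path, with C8-C6 at 1.87 Å (bond order 0.47), C9-O7 at 2.08 Å (0.23).

The point at 51% of that stretch is not the path's end: its energy stands 59.7 kcal/mol above the minimum at the product end of the path. The whole step has a reaction energy in electronic energy between the minima at the two ends of the path at B3LYP-D3(BJ)/def2-SVP in the gas phase that comes to -51.3 kcal/mol.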